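`Cl[C:8]1=[CH:6][C:9](=[O:2])[C:4](=[O:10])[O:1]1>>Cl[C:8]([CH:6]=[C:9]=[O:2])=[O:1].[C-:4]#[O+:10]`

`c1ccc([C:8]2=[CH:6][C:9](=[O:2])[C:4](=[O:10])[O:1]2)cc1>>c1ccc([C:8]([CH:6]=[C:9]=[O:2])=[O:1])cc1.[C-:4]#[O+:10]`

The two reactions drawn here belong to one class: read from left to right, each is a loss of carbon monoxide from a furan-2,3-dione to an alpha-oxoketene.

The chloro member and the phenyl member differ in one group: the chlorine atom on C8 of the chloro member is a phenyl ring in the phenyl member. The reactant of each member is a five-membered ring of four carbon atoms and one oxygen atom. Going round the ring from the oxygen, O1 is bonded to C4, which carries the carbonyl oxygen O10; C4 is bonded to C9, a ketone carbon carrying O2; C9 is bonded to C6, the one ring carbon with a hydrogen; C6 is double-bonded to C8, and C8 is bonded back to O1. In both members two bonds break, O1-C4 and C4-C9, and no bond forms as drawn. C4 leaves with O10 as carbon monoxide, and the ring opens. O1-C8 rises to a double bond, C6-C8 drops to a single bond, C9-C6 rises to a double bond, and C4-O10 rises to a triple bond. The changed group sits on C8, which is an end of neither broken bond and stands next to O1, an end of O1-C4. The products of each member are carbon monoxide and an open-chain alpha-oxoketene, in which C9 is the ketene carbon and C8 is a carbonyl carbon bearing the chlorine atom or the phenyl ring.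

Gaps of 1.0 kcal/mol or less are left uncalled; every barrier below is an electronic energy in the gas phase; both members' barriers are counted from the reactant at its lowest located minimum; no structure is optimised anew for either level: the geometries are those of B3LYP-D3(BJ)/def2-SVP.

At B3LYP-D3(BJ)/def2-SVP the calculation gives 17.6 kcal/mol for the chloro member and 28.5 kcal/mol for the phenyl member: the chloro member has the lower barrier, by 10.9 kcal/mol.

At ωB97M-V/def2-TZVP the barrier is 18.4 kcal/mol for the chloro member and 28.3 kcal/mol for the phenyl member; the chloro member's is the lower by 9.9 kcal/mol.

With the change of level the chloro member's barrier moves by +0.8 kcal/mol and the phenyl member's by -0.2 kcal/mol; with its sign, as the phenyl member's barrier less the chloro member's, the gap reads +10.9 kcal/mol and then +9.9 kcal/mol: a move of 1.0 kcal/mol.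

Among 345 counted pairs that 238 reactions of the class form, a barrier's move has a median size of 0.7 kcal/mol, a gap's move one of 0.5 kcal/mol, and eight of ten gaps move by no more than 1.9 kcal/mol; counted over the 196 pairs whose gap is called at B3LYP-D3(BJ)/def2-SVP: the same order at ωB97M-V/def2-TZVP in 171, the other order in 2, too close to call in 23; this pair is one of those counted.

Should a further pair of this class come up, the gap at ωB97M-V/def2-TZVP is usually found within 1.9 kcal/mol of the gap at B3LYP-D3(BJ)/def2-SVP; a barrier by itself moves by 0.7 kcal/mol in the median, more than a gap (0.5 kcal/mol) but less than twice as far; these numbers leave aside how near either level comes to the truth.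

This pair's gap moves by 1.0 kcal/mol, within the allowance of 1.9 kcal/mol; the pair's order holds: the chloro member has the lower barrier at B3LYP-D3(BJ)/def2-SVP and at ωB97M-V/def2-TZVP.

How often such an estimate holds was counted on some computed cases of the class; for further cases it may hold less often.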